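`O/[CH:9]=[C:6](\O)[CH:1]=[O:4]`

Student: What happens to the barrier of this ring closure when the methyl group on C9 is replaced by a hydroxy group?

Tutor: Start with the two structures as drawn. The hydroxy member is `O/[CH:9]=[C:6](\O)[CH:1]=[O:4]` and the methyl member is `C/[CH:9]=[C:6](\O)[CH:1]=[O:4]`. Both carry the same chain of four reacting atoms: the aldehyde oxygen O4, its carbon C1, then C6, which bears a hydroxy group in both members, and at the end C9. In the ring closure, written `O/[CH:9]=[C:6](\O)[CH:1]=[O:4]>>O[CH:9]1[O:4][CH:1]=[C:6]1O` for the hydroxy member, C9-O4 forms and a ring of four atoms results. In the drawn structures C6-C9 drops to a single bond, C6-C1 rises to a double bond, and C1-O4 drops to a single bond. The group that varies sits directly on C9, an atom that receives the new bond.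

What would one expect from the structures alone? The forecaster reasoned that C9 would take on some positive character as it binds to oxygen. It thought that a methyl group would do little for such a centre. The hydroxy group, in the forecaster's view, could feed a lone pair into C9, and it argued that a carbon carrying two oxygens would gain extra stabilisation already on the way to the ring. The forecaster thought that the hydroxy reactant's own conjugation would take back part of this advantage. It therefore expected the hydroxy member to have the lower barrier, by a moderate margin.

A word on conventions before any energy: what follows is electronic energy at ωB97M-V/def2-TZVP on geometries from B3LYP-D3(BJ)/def2-SVP in the gas phase wherever nothing else is named, with each barrier counted from the minimum at the reactant end of the path. On which member comes out below the other, the blind forecast that the hydroxy member would have the lower barrier holds: the barrier in electronic energy above the minimum at the reactant end of the path at ωB97M-V/def2-TZVP//B3LYP-D3(BJ)/def2-SVP in the gas phase for the methyl member, 55.4 kcal/mol, is higher than that for the hydroxy member, 42.4 kcal/mol. The calculation sets the two side by side: the barrier in electronic energy above the minimum at the reactant end of the path at ωB97M-V/def2-TZVP//B3LYP-D3(BJ)/def2-SVP in the gas phase of the hydroxy member lies 13.0 kcal/mol below that of the methyl member. As to the size of that gap, the blind forecast of 4.0 kcal/mol for the gap by which the hydroxy member would lie below the other, both barriers taken in electronic energy above the minimum at the reactant end of the path at ωB97M-V/def2-TZVP//B3LYP-D3(BJ)/def2-SVP in the gas phase, came out 9.0 kcal/mol too small.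

Now look at the two transition states, where the reacting atoms form a ring of four atoms. The bond to ask about is the one at the substituted carbon: C9-O4 at the transition state of the methyl member, 1.96 Å, and that bond at the transition state of the hydroxy member, 1.96 Å, are about the same. On the place of the saddle point along the path, the transition state is central in both members. Where does the step end? In the computed end points, the reaction energy in electronic energy between the minima at the two ends of the path at ωB97M-V/def2-TZVP//B3LYP-D3(BJ)/def2-SVP in the gas phase for the methyl member, 27.5 kcal/mol, is higher than that for the hydroxy member, 24.6 kcal/mol. Finally, the barriers at the level of the geometries themselves. The optimised structures yield a barrier for the hydroxy member of 44.4 kcal/mol in electronic energy above the minimum at the reactant end of the path at B3LYP-D3(BJ)/def2-SVP in the gas phase. For the other partner they yield a barrier for the methyl member of 56.8 kcal/mol in electronic energy above the minimum at the reactant end of the path at B3LYP-D3(BJ)/def2-SVP in the gas phase.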